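Start with the drawing: `Clc1ccccc1[S@:9]([S:3][CH3:8])=[O:1]>>[CH2:8]=[S:3].Clc1ccccc1[S:9][OH:1]`. S9 carries the benzene ring, which bears chlorine on the carbon next to the one bound to S9, and it also carries the oxygen O1 and the sulfur S3. S3 carries the methyl carbon C8, and H8 is one of the hydrogens on C8. O1 and H8 are linked through the chain of S9, S3 and C8. Which bonds have to change? H8-O1 forms, while H8-C8 and S3-S9 break. C8-S3 rises to a double bond, and S9-O1 drops to a single bond. The step drawn here, read from left to right, is a syn elimination of a thiosulfinate over five centres, giving a thiocarbonyl compound and a sulfenic acid.

What might the structures alone lead one to expect? The forecaster reasoned that S3-S9 was long and weak. It argued that the oxygen on S9 and the chlorinated ring should weaken that bond further. The forecaster concluded that S3-S9 would be late in its own coordinate at the transition state. The forecaster thought that the methyl hydrogens were not very acidic and that the new carbon-sulfur pi bond was weak. It expected H8 to be only partway across from C8 to O1. The sulfur-sulfur cleavage should therefore run ahead of the hydrogen transfer. The weak sulfur-sulfur bond should ease the climb, while a carbon-sulfur pi bond should give a poor driving force.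

What has to be known to test all this? First come the lengths. The reactant has H8-C8 at 1.10 Å at the reactant end of the path and S3-S9 at 2.22 Å. And at the transition state, where the reacting atoms form a ring of five atoms? The optimised structure shows H8-O1 at 1.20 Å and H8-C8 at 1.42 Å and S3-S9 at 2.59 Å at the transition state. The sulfenic acid has H8-O1 at 0.99 Å at the product end of the path. For the forming bond, the blind forecast of 1.35 Å for H8-O1 at the transition state proved 0.15 Å too long. The forecast of 2.55 Å for S3-S9 proved 0.04 Å too short, which counts as a hit.

The next measure needs a definition: the bond orders are of Wiberg's kind, in the IAO basis and the charges are IAO charges, at B3LYP-D3(BJ)/def2-SVP. How far has each bond come? H8-O1 has made 59% of its change in bond order at the transition state, H8-C8 has made 60% of its change in bond order, and S3-S9 has made 56% of its change in bond order. The three forming and breaking bonds have made 58% of their change in bond order on average, and this is a central transition state. The step has a synchronicity of 0.98 at the transition state. What of the two bonds drawn with a new order? The same structure has a C8-S3 bond order of 1.42 at the transition state and an S9-O1 bond order of 1.08.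

Does the hydrogen move as one event? Along the path H8-C8 and H8-O1 change together, and at the transition state, H8-C8 and H8-O1 are about equally far along. The path runs in one stage. The sulfur-sulfur cleavage and the hydrogen transfer can now be set side by side: the blind forecast that S3-S9 would be further along than H8-O1 at the transition state does not hold: at the transition state, H8-O1 and S3-S9 are about equally far along.

How high is the climb? Here the level is ωB97M-V/def2-TZVP//B3LYP-D3(BJ)/def2-SVP in the gas phase, energies are told in free energy (low modes after Grimme, 1 atm) and a barrier is measured from the minimum at the reactant end of the path, save where something else is named. The calculation gives a 25.4 kcal/mol barrier at ωB97M-V/def2-TZVP//B3LYP-D3(BJ)/def2-SVP in the gas phase, in free energy (low modes after Grimme, 1 atm), above the minimum at the reactant end of the path. The blind forecast of 31.0 kcal/mol for the barrier in free energy (low modes after Grimme, 1 atm) above the minimum at the reactant end of the path at ωB97M-V/def2-TZVP//B3LYP-D3(BJ)/def2-SVP in the gas phase proved 5.6 kcal/mol too high. And where does the step end? The two fragments stand at a 19.0 kcal/mol reaction energy at ωB97M-V/def2-TZVP//B3LYP-D3(BJ)/def2-SVP in the gas phase, in free energy (low modes after Grimme, 1 atm), between the minima at the two ends of the path.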